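`C/[N:4]=[C:9](\[S:7]C)[C:6](C)=[C:8]=[O:3]`

A new bond between S7 and C8 has to be made and the bond S7-C9 has to be broken in the step `C/[N:4]=[C:9](\[S:7]C)[C:6](C)=[C:8]=[O:3]>>C[N:4]=[C:9]=[C:6](C)[C:8]([S:7]C)=[O:3]`. The step drawn here, read from left to right, is a 1,3-shift that turns an imidoylketene into an oxoketenimine.

In the reactant, C9 has three neighbours: N4, which bears a methyl group; S7, the sulfur of a methylthio group; and C6. C6 bears a methyl group of its own and is joined to C8, and C8 closes the chain as the ketene carbon with O3 on it. In the product, S7 and its methyl group stand on C8, next to O3, and C9 has N4 and C6 as its two neighbours. The carbon chain changes with this move: C9-C6 rises to a double bond and C6-C8 drops to a single bond. N4 stays on C9 and O3 stays on C8 in both drawings, and the three methyl groups stay on the atoms that carry them.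

Three atoms carry the change: S7, which moves, and C8 and C9, the two carbons that share the neighbour C6. The two bonds to watch along the path are S7-C8 and S7-C9. By bond order is meant the Wiberg bond order in the IAO basis. What follows is electronic energy at B3LYP-D3(BJ)/def2-SVP in the gas phase wherever nothing else is named, with each barrier counted from the minimum at the reactant end of the path.

Where on this path does the transition state lie? The transition state lies at 36% of the stretch of the path in which the bonds change. How do S7-C8 and S7-C9 stand at that place? At 36% of the stretch of the path in which the bonds change the electronic energy at B3LYP-D3(BJ)/def2-SVP in the gas phase is 10.4 kcal/mol above the minimum at the reactant end of the path, with S7-C8 at 2.01 Å (bond order 0.68), S7-C9 at 2.25 Å (0.45).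

How high is the barrier that S7 has to cross on its way from C9 to C8? The calculation finds a barrier in electronic energy above the minimum at the reactant end of the path at B3LYP-D3(BJ)/def2-SVP in the gas phase that comes to 10.4 kcal/mol. Beside it stands a barrier in electronic energy above the minimum at the reactant end of the path at ωB97M-V/def2-TZVP//B3LYP-D3(BJ)/def2-SVP in the gas phase that comes to 15.3 kcal/mol.

How far have the two bonds on S7 come at this saddle point, counted by bond order? The two forming and breaking bonds have made 59% of their change in bond order at the transition state, on average: by that measure (under 40% early, over 60% late) it is central; where it lies on the way, in per cent of the stretch, is another measure. Along the path the bonds change in one stage.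

From the saddle point the path goes on toward the oxoketenimine, with S7 and C8 in view. What is left of S7-C9 at the close of the stretch in which the bonds change? At 100% of the stretch of the path in which the bonds change the electronic energy at B3LYP-D3(BJ)/def2-SVP in the gas phase is 0.1 kcal/mol above the minimum at the reactant end of the path, with S7-C8 at 1.85 Å (bond order 0.94), S7-C9 at 2.85 Å (0.04). The point at 100% of that stretch is not the path's end: its energy stands 5.4 kcal/mol above the minimum at the product end of the path. The step has a reaction energy of -5.3 kcal/mol in electronic energy between the minima at the two ends of the path at B3LYP-D3(BJ)/def2-SVP in the gas phase.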